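`Fc1cccc([C:2]#[N+:8][O-:3])c1.COC[C:9]#[CH:6]`

Before any energies, look at what sits on the reacting atoms. Every member starts from the same nitrile oxide, `[O-:3][N+:8]#[C:2]c1cccc(F)c1`: C2 carries the fluorophenyl ring and is bonded to N8, and N8 carries O3. The partner is a terminal alkyne in which C6 bears a hydrogen and C9 bears the group that changes. Drawn out for the methoxymethyl member, the reaction is `Fc1cccc([C:2]#[N+:8][O-:3])c1.COC[C:9]#[CH:6]>>COC[c:9]1[c:2](-c2cccc(F)c2)[n:8][o:3][cH:6]1`. The same two bonds form in all four members: C2-C9 and O3-C6. The reacting atoms C2, N8, O3, C6 and C9 make a ring of five atoms at the transition state, and the group on C9 ends up on the product ring, on the carbon next to C2.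

Only the alkyne changes, so that is where to look. In `[CH:6]#[C:9]COC`, the methoxymethyl member, a saturated carbon stands between C9 and the oxygen. In `[CH:6]#[C:9]C(F)(F)F`, the trifluoromethyl member, C9 holds a carbon bearing three fluorines. In `[CH:6]#[C:9]OCC` and `[CH:6]#[C:9]OC`, the ethoxy and methoxy members, an oxygen sits directly on C9, and the two groups differ by one carbon in the chain.

The forecaster reasoned that C2 would be the electrophilic end of the nitrile oxide and O3 the nucleophilic end. The forecaster expected that an oxygen directly on C9 would push electron density onto C6, and that O3 would then be a poor match for C6, with a slow reaction. The forecaster argued that a trifluoromethyl group would do the reverse and make C6 the accepting carbon, and that the barrier would drop. The methoxymethyl group should be close to neutral behind its saturated carbon, and that member should land in the middle. The forecaster judged that ethoxy would cost slightly more than methoxy because it would be a little larger and a little more donating.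

Now for the calculation. What follows is electronic energy at ωB97M-V/def2-TZVP on geometries from B3LYP-D3(BJ)/def2-SVP in the gas phase, with each barrier counted from the separated molecules, wherever nothing else is named. The blind forecast that the barriers would rise in the order the trifluoromethyl member, the methoxymethyl member, the methoxy member and the ethoxy member holds as far as the calculation tells them apart: in rising order of the barrier in electronic energy above the separated molecules at ωB97M-V/def2-TZVP//B3LYP-D3(BJ)/def2-SVP in the gas phase: the trifluoromethyl member, 11.0 kcal/mol; the methoxymethyl member, 14.2 kcal/mol; the methoxy member, 15.8 kcal/mol, and the ethoxy member, 16.0 kcal/mol, about the same. The four alkynes span a range of 5.0 kcal/mol between the lowest and the highest value of the barrier in electronic energy above the separated molecules at ωB97M-V/def2-TZVP//B3LYP-D3(BJ)/def2-SVP in the gas phase in the series.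

Next come the reaction energies. In rising order of the reaction energy in electronic energy between the separate, relaxed molecules of the two sides at ωB97M-V/def2-TZVP//B3LYP-D3(BJ)/def2-SVP in the gas phase: the trifluoromethyl member, -88.8 kcal/mol, and the ethoxy member, -87.9 kcal/mol, and the methoxy member, -87.9 kcal/mol, about the same; the methoxymethyl member, -85.7 kcal/mol.

Then the saddle point itself. Bond orders are Wiberg bond orders in the IAO basis, at B3LYP-D3(BJ)/def2-SVP. The transition state is early in all four members. On average the two forming bonds stand at 20% of their change in bond order at the transition state of the trifluoromethyl member, and on average the two forming bonds stand at 20% of their change in bond order at the transition state of the methoxy member.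

How evenly do the two new bonds share the work? The calculation has a synchronicity of 0.99 at the transition state of the trifluoromethyl member and a synchronicity of 0.94 at the transition state of the methoxymethyl member. Beside these stand a synchronicity of 0.91 at the transition state of the methoxy member and a synchronicity of 0.91 at the transition state of the ethoxy member. O3-C6 and C2-C9 are about equally far along at the transition state of the trifluoromethyl member, and C2-C9 and O3-C6 are about equally far along at the transition state of the methoxymethyl member.

That leaves the distances themselves. The optimised structures have a C2-C9 distance of 2.28 Å at the transition state of the trifluoromethyl member and a C2-C9 distance of 2.26 Å at the transition state of the methoxymethyl member. The remaining two members come with a C2-C9 distance of 2.24 Å at the transition state of the methoxy member and a C2-C9 distance of 2.24 Å at the transition state of the ethoxy member. On the oxygen side, in rising order of the length of O3-C6 at the transition state: the trifluoromethyl member, 2.20 Å; the methoxymethyl member, 2.25 Å; the ethoxy member, 2.32 Å, and the methoxy member, 2.32 Å, about the same.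

Does the O3-C6 distance go along with the barrier here?

Among the four members, in every pair that differs in both, the lower barrier in electronic energy above the separated molecules at ωB97M-V/def2-TZVP//B3LYP-D3(BJ)/def2-SVP in the gas phase goes with the shorter O3-C6 distance at the transition state.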